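`C[Se@@:7](=[O:2])[CH2:9][CH2:4]C(=O)c1ccccc1`

I start with the bonds. H4-O2 forms. H4-C4 breaks. C9-Se7 breaks. C4-C9 rises to a double bond. Se7-O2 drops to a single bond. That is the whole list of changes, and I write the step out to keep it in view: `C[Se@@:7](=[O:2])[CH2:9][CH2:4]C(=O)c1ccccc1>>C[Se:7][OH:2].O=C(c1ccccc1)[CH:4]=[CH2:9]`.

Now I read the starting material, `C[Se@@:7](=[O:2])[CH2:9][CH2:4]C(=O)c1ccccc1`. Se7 carries a methyl group, the oxygen O2 and the methylene carbon C9. C9 is joined to C4. C4 carries H4 and the benzoyl group. So the chain runs O2, Se7, C9, C4, H4, and the oxygen at one end can reach the hydrogen at the other end within the same molecule. No second molecule is needed.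

What comes out? One fragment is `C[Se:7][OH:2]`, where O2 now holds the former H4 and stays on Se7. The other is `[CH2:9]=[CH:4]C(=O)c1ccccc1`, the vinyl ketone, with C4 and C9 as its alkene carbons. One molecule goes in, two come out.

The saddle point has the benzoyl carbonyl group s-cis to the forming C4-C9 double bond. It and the minima on both sides of it were optimised at B3LYP-D3(BJ)/def2-SVP in the gas phase. Every other level I look at is a single point on those structures.

Here I need an energy, and I fix the convention once: what follows is electronic energy at B3LYP-D3(BJ)/def2-SVP in the gas phase wherever nothing else is named, with each barrier counted from the minimum at the reactant end of the path.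

My questions are these. How high is the barrier for this hydrogen transfer? What does the number do when the dispersion term is left out? What does it do when the same structures are taken to the other hybrid level?

I take the shifts ahead of the barriers. For the level that lacks the dispersion term, set against B3LYP-D3(BJ)/def2-SVP, B3LYP/def2-SVP//B3LYP-D3(BJ)/def2-SVP moves the barrier, counted from the minimum at the reactant end of the path, by 0.1 kcal/mol, which counts as about the same, both in electronic energy in the gas phase. For the other hybrid level, set against B3LYP-D3(BJ)/def2-SVP, PBE0-D3(BJ)/def2-SVP//B3LYP-D3(BJ)/def2-SVP moves the barrier, counted from the minimum at the reactant end of the path, by 0.4 kcal/mol, which counts as about the same, both in electronic energy in the gas phase.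

Now the barriers themselves. On the optimised structures, the barrier in electronic energy above the minimum at the reactant end of the path in the gas phase, always with the saddle point and the minima on both sides as optimised at B3LYP-D3(BJ)/def2-SVP, comes to 10.6 kcal/mol at B3LYP-D3(BJ)/def2-SVP, 10.7 kcal/mol at B3LYP/def2-SVP and 10.2 kcal/mol at PBE0-D3(BJ)/def2-SVP.

That leaves the reaction energies, in the same order of levels. How do the two fragments stand against the selenoxide? At the geometry's own level the calculation finds a -4.0 kcal/mol reaction energy in electronic energy between the minima at the two ends of the path at B3LYP-D3(BJ)/def2-SVP in the gas phase. Next I note a -5.1 kcal/mol reaction energy in electronic energy between the minima at the two ends of the path at B3LYP/def2-SVP//B3LYP-D3(BJ)/def2-SVP in the gas phase. The third entry is a 0.8 kcal/mol reaction energy in electronic energy between the minima at the two ends of the path at PBE0-D3(BJ)/def2-SVP//B3LYP-D3(BJ)/def2-SVP in the gas phase.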